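Structures first: `COC(=O)[C:3]1=[C:7](F)[O:2][C:6](=[O:8])[C:1]1=[O:5]>>COC(=O)[C:3]([C:7](F)=[O:2])=[C:1]=[O:5].[C-:6]#[O+:8]`. The forecaster thought at once of a carbonyl carbon being pushed out of a ring. The step drawn here, read from left to right, is a loss of carbon monoxide from a furan-2,3-dione to an alpha-oxoketene. Reading the drawing: the ring has five atoms, C3, C7, O2, C6 and C1. C3 and C7 are joined by the ring double bond, and C1 sits between C3 and C6. C3 bears the ester group, C7 bears the fluorine, C1 carries O5 as a ketone oxygen and C6 carries O8 as a carbonyl oxygen. The bonds that break are O2-C6 and C6-C1, which sets C6 and O8 free as carbon monoxide.

The forecaster pictured both ring bonds to C6 breaking in a single event, with the electrons running in a cycle. It reasoned that the lone pair on O2 would fold into the new carbonyl, and that the ring double bond would slide over to make the ketene. A flow of that kind should keep the barrier comparatively low for a fragmentation that breaks two sigma bonds. The forecaster argued that the ester group on C3 and the fluorine on C7 would stabilise the developing ketene and acyl fluoride. The forecaster concluded that the loss of very stable carbon monoxide would make the reaction exothermic, and that the transition state should stand midway along the path. It expected C6-C1 to be the more stretched, since it judged that carbon-carbon bond the weaker one. O2-C6 should stretch only moderately from its ester length, since O2 would still donate into the departing carbonyl.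

Now the optimised saddle point, bond by bond. The path opens with C6-C1 at 1.56 Å at the reactant end of the path. The saddle point has C6-C1 at 1.97 Å at the transition state; the forecast of 2.05 Å for C6-C1 came out 0.08 Å too long, which counts as a hit. For the carbon-oxygen bond on the other side of C6, the optimised structure starts from O2-C6 at 1.43 Å at the reactant end of the path. At the saddle point the calculation has O2-C6 at 2.11 Å at the transition state. The forecast of 1.65 Å for O2-C6 came out 0.46 Å too short.

Bond orders come in here: by bond order is meant the Wiberg bond order in the IAO basis, by charge the IAO charge, at B3LYP-D3(BJ)/def2-SVP. Around the ring the saddle point carries a bond order of 1.65 for O2-C7 at the transition state, a bond order of 1.35 for C1-C3 and a bond order of 1.96 for C1-O5. The remaining bonds with a change of order show a bond order of 1.14 for C3-C7 and a bond order of 2.42 for C6-O8. The two breaking bonds carry a bond order of 0.20 for O2-C6 and a bond order of 0.44 for C6-C1. O2-C6 has covered 78% of the way to its product bond order, and C6-C1 has covered 49% of the way to its product bond order. On average the two breaking bonds stand at 64% of their change in bond order. The blind forecast that the transition state would be central does not hold: this is a late transition state.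

Last question: how high is the climb? Barriers are counted from the minimum at the reactant end of the path; unless something else is named they are given in electronic energy, in the gas phase, at ωB97X-D/def2-TZVP//B3LYP-D3(BJ)/def2-SVP. Across the functionals and basis sets tried, the barrier in electronic energy above the minimum at the reactant end of the path in the gas phase, always with the saddle point and the minima on both sides as optimised at B3LYP-D3(BJ)/def2-SVP, comes to 15.8 kcal/mol at B3LYP-D3(BJ)/def2-SVP, 12.7 kcal/mol at B3LYP-D3(BJ)/def2-TZVP, 21.4 kcal/mol at PBE0-D3(BJ)/def2-SVP, 15.3 kcal/mol at ωB97M-V/def2-TZVP and 17.6 kcal/mol at ωB97X-D/def2-TZVP. The blind forecast of 29.0 kcal/mol for the barrier in electronic energy above the minimum at the reactant end of the path at ωB97X-D/def2-TZVP//B3LYP-D3(BJ)/def2-SVP in the gas phase came out 11.4 kcal/mol too high.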